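`C[C:6](=[C:7]=O)/[CH:3]=[CH:9]\N`

Which ring of atoms do you watch in this step? The ring of four, C3, C6, C7 and C9, that the reacting atoms form at the saddle point of `C[C:6](=[C:7]=O)/[CH:3]=[CH:9]\N>>C[C:6]1=[CH:3][C@@H:9](N)[C:7]1=O`. The class of this step gathers steps that start from one molecule, drawn from a public data set and recomputed at one level, in each of which, as here, a carbon-carbon bond forms, a carbon-carbon single bond becomes a double bond and two carbon-carbon double bonds become single bonds. The class takes in which changing bonds share an atom and leaves out all else in a structure; in size the members go up to 10 non-hydrogen atoms.

Now take the reactant, an open-chain ketene. What does C7 carry? An oxygen on one double bond and C6 on the other. C6 bears a methyl group and is joined by a single bond to C3. C3 holds one hydrogen and a double bond to C9. C9 bears one hydrogen and an amino group, and the drawing sets that amino group on the same side of C3-C9 as C6.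

What happens to these bonds? C9-C7 forms, between the amino-bearing carbon and the ketene carbon. C6-C7 drops to a single bond, C6-C3 rises to a double bond, and C3-C9 drops to a single bond.

What is new in the product? A ring of four carbons, a cyclobutenone. C7 is now a ring ketone carbon joined to C6 and C9, C9 a stereocentre bearing the amino group and a hydrogen, and C3 and C6 the two ends of the ring's double bond, with the hydrogen on C3 and the methyl group on C6.

One level throughout, B3LYP-D3(BJ)/def2-SVP, gas phase, geometries and harmonic frequencies included; in this class one molecule passes through the saddle point; each barrier is taken from the minimum at the reactant end of the path. The energy that vibrations keep at absolute zero, the zero-point energy, differs between starting point and saddle point: that difference is added to the electronic barrier. This step has an electronic barrier of 38.1 kcal/mol; with zero-point energy it stands at 37.3 kcal/mol: a correction of -0.8 kcal/mol. 344 steps counted for the class: a median correction of -1.3 kcal/mol, four in five between -1.8 kcal/mol and -0.8 kcal/mol; this step's correction lies at the upper end of that range. A margin of 0.5 kcal/mol around the electronic barrier less 1.3 kcal/mol took in at least four in five of these steps: keep it for a further step. Checked on this step itself: 36.8 kcal/mol from the rule, 37.3 kcal/mol from the calculation, a distance of 0.5 kcal/mol, inside the margin.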